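Start with the ring of atoms in which the bonds change, and to find it, read the reaction as drawn: `C=C/[CH:2]=[N+:4](/C)[O-:8].FC(F)(F)OC[C:3]#[CH:7]>>C=C[C@@H:2]1[N:4](C)[O:8][C:3](COC(F)(F)F)=[CH:7]1`. As drawn, from left to right, this step is a 1,3-dipolar cycloaddition of a nitrone to an alkyne.

At the saddle point, the reacting atoms form a ring of five atoms: C2, N4, O8, C3 and C7. What is joined to what? On the left, C2 carries a vinyl group and is double-bonded to N4. N4 carries a methyl group and O8, with a positive formal charge on N4 and a negative one on O8. In the other molecule, C3 and C7 share a triple bond. C7 carries a hydrogen, and C3 carries a methylene group that bears the trifluoromethoxy group. Which bonds must change? Two bonds form, C2-C7 and O8-C3. C2-N4 drops to a single bond, and C7-C3 drops to a double bond.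

The saddle point and the minima on both sides were optimised at B3LYP-D3(BJ)/def2-SVP, and each other level is a single point on those structures. So you have two open questions. What does going to another level do to the barrier? And how high is the barrier at each level?

The setting, unless another is named: electronic energy, B3LYP-D3(BJ)/def2-SVP, the gas phase, with a barrier measured from the separated molecules. Take B3LYP/6-31G(d) first. With B3LYP-D3(BJ)/def2-SVP as the reference, B3LYP/6-31G(d)//B3LYP-D3(BJ)/def2-SVP gives a barrier, counted from the separated molecules, that is 6.1 kcal/mol higher, in electronic energy in the gas phase. And the other level, ωB97M-V/def2-TZVP? With B3LYP-D3(BJ)/def2-SVP as the reference, ωB97M-V/def2-TZVP//B3LYP-D3(BJ)/def2-SVP gives a barrier, counted from the separated molecules, that is 3.4 kcal/mol higher, in electronic energy in the gas phase.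

Now for the barriers themselves. Your reference is a barrier of 7.4 kcal/mol at B3LYP-D3(BJ)/def2-SVP in the gas phase, in electronic energy, above the separated molecules. Beside it stands a barrier of 13.5 kcal/mol at B3LYP/6-31G(d)//B3LYP-D3(BJ)/def2-SVP in the gas phase, in electronic energy, above the separated molecules. Third comes a barrier of 10.8 kcal/mol at ωB97M-V/def2-TZVP//B3LYP-D3(BJ)/def2-SVP in the gas phase, in electronic energy, above the separated molecules.

What about the energy between the two sides of the drawn reaction? Take the levels in that order again. The calculation finds a -45.4 kcal/mol reaction energy at B3LYP-D3(BJ)/def2-SVP in the gas phase, in electronic energy, between the separate, relaxed molecules of the two sides. Next comes a -40.6 kcal/mol reaction energy at B3LYP/6-31G(d)//B3LYP-D3(BJ)/def2-SVP in the gas phase, in electronic energy, between the separate, relaxed molecules of the two sides. Third stands a -48.7 kcal/mol reaction energy at ωB97M-V/def2-TZVP//B3LYP-D3(BJ)/def2-SVP in the gas phase, in electronic energy, between the separate, relaxed molecules of the two sides.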